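`COC(OC)[C@@H:4]([CH:1]=[CH2:9])[O:7][C:8](C(Cl)(Cl)Cl)=[NH:6]`

The bond N6-C9 has to be made and the bond O7-C4 has to be broken in `COC(OC)[C@@H:4]([CH:1]=[CH2:9])[O:7][C:8](C(Cl)(Cl)Cl)=[NH:6]>>COC(OC)/[CH:4]=[CH:1]\[CH2:9][NH:6][C:8](C(Cl)(Cl)Cl)=[O:7]`. As drawn, from left to right, this step is a [3,3]-sigmatropic rearrangement of an allylic imidate to an amide (the Overman type). The reactant `[CH2:9]=[CH:1][C@@H:4]([O:7][C:8](=[NH:6])C(Cl)(Cl)Cl)C(OC)OC` is a trichloroacetimidate of an allylic alcohol. Its oxygen O7 links two carbons, C8 on one side and C4 on the other. C8 is the imidate carbon: it carries the trichloromethyl group and stands in a double bond to N6, which bears one hydrogen. C4 is a stereocentre as drawn, with one hydrogen, O7, a dimethoxymethyl group and a vinyl group, whose inner carbon is C1 and whose terminal methylene carbon is C9. The reacting atoms run as an open chain in the order N6, C8, O7, C4, C1, C9, and its two ends, N6 and C9, are unbonded in the reactant. Along this chain, C8-O7 rises to a double bond and N6-C8 drops to a single bond; C4-C1 rises to a double bond and C1-C9 drops to a single bond. The product `COC(/[CH:4]=[CH:1]\[CH2:9][NH:6][C:8](=[O:7])C(Cl)(Cl)Cl)OC` is a trichloroacetamide: C8 is now a carbonyl carbon and N6 an amide nitrogen joined to the methylene carbon C9. C4 is now an alkene carbon bearing one hydrogen and the dimethoxymethyl group, and the new double bond C4-C1 is drawn cis, with that group and C9 on the same side. The geometries come from B3LYP-D3(BJ)/def2-SVP; the barriers, electronic energies in the gas phase, count from the reactant at its lowest located minimum. The path computed for this step runs through the chair saddle point. At B3LYP/def2-SVP this step's barrier is 35.8 kcal/mol, at B3LYP-D3(BJ)/def2-SVP 30.8 kcal/mol: a move by -5.0 kcal/mol. For that change the class's median is -3.6 kcal/mol over 211 steps computed alike; eight of ten lie between -6.0 kcal/mol and -2.0 kcal/mol; this step lies inside that span. For a next step computed alike expect the barrier at B3LYP-D3(BJ)/def2-SVP within 2.4 kcal/mol of its barrier at B3LYP/def2-SVP plus the class's median: eight of ten or more of the counted steps lay inside. Taken as it is, this step's barrier at B3LYP/def2-SVP misses the one at B3LYP-D3(BJ)/def2-SVP by 5.0 kcal/mol; with the median added it reads 32.2 kcal/mol and misses by 1.4 kcal/mol: within the allowance. This step does not belong to the 211 steps counted.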